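`[CH:1]#[N+:7][S-:4].c1coc([C:8]2=[CH:6]CCC2)n1>>c1coc([C@@:8]23CCC[C@@H:6]2[S:4][N:7]=[CH:1]3)n1`

`C[C:1]#[N+:7][S-:4].c1coc([C:8]2=[CH:6]CCC2)n1>>C[C:1]1=[N:7][S:4][C@@H:6]2CCC[C@:8]12c1ncco1`

As drawn, from left to right, either reaction is a 1,3-dipolar cycloaddition of a nitrile sulfide to an alkene.

The hydrogen member and the methyl member differ at one position: C1 of the nitrile sulfide carries a hydrogen atom in the hydrogen member and a methyl group in the methyl member, and C1 is an atom that gains a bond in the reaction. The nitrile sulfide is a chain of three atoms, C1, N7 and S4, with a triple bond C1-N7, a formal positive charge on N7 and a formal negative charge on S4. The partner is the same in both reactions: a cyclopentene whose alkene carbons are C8 and C6. C8 bears an oxazole ring, joined through the carbon between the ring nitrogen and the ring oxygen, and C6 bears a hydrogen atom. Two bonds form, C1-C8 and S4-C6, and no bond is drawn as breaking. C8-C6 drops to a single bond. C1-N7 is drawn as a double bond in the products, where N7 and S4 carry no formal charge. Each product is a bicycle of two fused five-membered rings. The new ring runs through S4, N7, C1, C8 and C6, and C8 keeps the oxazole ring.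

Every barrier below is computed at B3LYP-D3(BJ)/def2-SVP in the gas phase; for either member a barrier is the height above the separated molecules; which barrier is the lower is said only for gaps over 1.0 kcal/mol; both kinds of energy are asked on one set of geometries, optimised at B3LYP-D3(BJ)/def2-SVP, with the harmonic frequencies from there; 298.15 K and 1 atm, ideal gas, are the conditions of the free energies; from two separated molecules a barrier in free energy also counts the free motion that is lost when the two move as one at the saddle point, which the electronic energy leaves out.

The hydrogen member comes to a barrier of 3.6 kcal/mol in electronic energy, the methyl member to one of 2.3 kcal/mol; the gap is 1.3 kcal/mol, and the lower barrier is the methyl member's.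

In free energy, the hydrogen member has a barrier of 16.2 kcal/mol and the methyl member one of 16.1 kcal/mol; the gap, 0.1 kcal/mol, is too close to call.

The barriers move by +12.6 kcal/mol for the hydrogen member and by +13.8 kcal/mol for the methyl member between electronic energy and free energy: the gap (the methyl member's barrier less the hydrogen member's) goes from -1.3 kcal/mol to -0.1 kcal/mol and so moves by 1.2 kcal/mol.

Over 522 counted pairs, made of 364 reactions of this class, a single barrier moves by a median of 13.0 kcal/mol, the gap of a pair by a median of 0.5 kcal/mol, signs left aside; eight of ten gaps keep within 1.0 kcal/mol; counted over the 284 pairs whose gap is called in electronic energy: the same order in free energy in 229, the other order in 1, too close to call in 54; this pair is one of those counted.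

Should a further pair of this class come up, the gap in electronic energy carries over to free energy as it is, within 1.0 kcal/mol in eight cases of ten; a barrier by itself moves by 13.0 kcal/mol in the median, at least twice as far as a gap (0.5 kcal/mol); what is counted is how the change of the kind of energy carries through a pair, not the error of the harmonic treatment.

With 1.2 kcal/mol, the move of this pair's gap lies beyond the 1.0 kcal/mol that eight of ten keep; the methyl member has the lower barrier in electronic energy; in free energy the two are too close to call.

How often such an estimate holds was counted on some computed cases of the class; for further cases it may hold less often.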